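Student: When vinyl alcohol meets formamide and gives water, ethylene and isocyanic acid, what moves where, and how high is the climb?

Tutor: Let us begin with the drawings. The first partner is `C=[CH:2][OH:8]`. Its carbon C2 belongs to the carbon-carbon double bond and carries the hydroxyl oxygen O8. The second partner is `O=[CH:9][NH2:1]`. Its carbonyl carbon C9 carries the formyl hydrogen H9 and the nitrogen N1, and N1 carries the hydrogen H1. The products are `[OH2:8]`, `C=[CH2:2]` and `O=[C:9]=[NH:1]`. To get there, H1-O8 forms and N1-H1 breaks, which gives O8 its second hydrogen. C2-O8 breaks, which sets the water free. H9-C2 forms and C9-H9 breaks, which completes the ethylene. The drawings also show that N1-C9 rises to a double bond. At the transition state the reacting atoms C2, O8, H1, N1, C9 and H9 form a ring of six atoms.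

A forecaster who saw only these structures reasoned as follows. It expected a costly step, since three bonds break while two form and the fragments would have no stabilisation of charge to lean on. The forecaster judged the formyl hydrogen to be the reluctant one. It reasoned that the hydrogen on nitrogen would pass readily to the oxygen, and that this would loosen C2-O8. The forecaster thought that H9 would migrate only once C2 had become poor in electrons, so that C2-O8 would change before C9-H9. With the demanding shift at the end, the transition state was expected to be late. The forecaster pictured two stages on one path: the transfer to oxygen with the cleavage at carbon would come first, and the shift of hydrogen to carbon would come afterwards.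

Now follow the path itself. Two conventions before any number: the level is B3LYP-D3(BJ)/def2-SVP in the gas phase and the energies are given in electronic energy, unless something else is named; a barrier is counted from the complex of the two partners; and bond orders are Wiberg bond orders in the IAO basis.

Look at the reactant end and ask where the two migrating hydrogens stand between their old and new partners: at 2% of the stretch of the path in which the bonds change the electronic energy at B3LYP-D3(BJ)/def2-SVP in the gas phase is 25.4 kcal/mol above the complex of the two partners, with H9-C2 at 1.72 Å (bond order 0.08), H1-O8 at 1.71 Å (0.08), C9-H9 at 1.10 Å (0.83), N1-H1 at 1.02 Å (0.83), C2-O8 at 1.43 Å (1.00).

Next, ask where the top of the path lies. The transition state comes at 46% of the stretch of the path in which the bonds change. The height there comes out as a barrier of 78.8 kcal/mol in electronic energy above the complex of the two partners at B3LYP-D3(BJ)/def2-SVP in the gas phase. Single-point energies on the same geometries yield a barrier of 87.9 kcal/mol in electronic energy above the complex of the two partners at ωB97M-V/def2-TZVP//B3LYP-D3(BJ)/def2-SVP in the gas phase. Regarding that height, the blind forecast of 52.0 kcal/mol for the barrier in electronic energy above the complex of the two partners at B3LYP-D3(BJ)/def2-SVP in the gas phase lies 26.8 kcal/mol under the calculated value. As to where the top sits, the blind forecast that the transition state would be late does not hold: judged by how far the bond changes have come, the transition state is central.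

Beyond the top, look again at the same five contacts, and above all at what still ties O8 to C2 and H9 to C9: at 74% of the stretch of the path in which the bonds change the electronic energy at B3LYP-D3(BJ)/def2-SVP in the gas phase is 56.4 kcal/mol above the complex of the two partners, with H9-C2 at 1.09 Å (bond order 0.89), H1-O8 at 0.98 Å (0.73), C9-H9 at 1.76 Å (0.07), N1-H1 at 1.60 Å (0.15), C2-O8 at 1.98 Å (0.19).

Do the bonds go one by one? The computed path says that along the path C9-H9 and N1-H1 change together, and that along the path N1-H1 and C2-O8 change together. The blind forecast that C2-O8 would change before C9-H9 along the path has the numbers leaning against it: beyond the top they put C9-H9 ahead in the share of its bond order lost, though not by enough on every measure for a firm call. On the number of stages: the forecast that the path would run in two stages does not hold: the path has a single stage.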